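`O=[C:9]1[CH2:3]/[C:4](=C\c2ccncc2)[O:6]1`

C3-C4 and C9-O6 are the two bonds that have to break in `O=[C:9]1[CH2:3]/[C:4](=C\c2ccncc2)[O:6]1>>O=[C:9]=[CH2:3].C(c1ccncc1)=[C:4]=[O:6]`, and no bond has to form between atoms that were unconnected. The step drawn here, read from left to right, is a [2+2] cycloreversion of a 4-alkylidene beta-lactone to two ketenes. The reactant `O=[C:9]1[CH2:3]/[C:4](=C\c2ccncc2)[O:6]1` is a single molecule built on a four-membered ring of three carbons and one oxygen. C9 is the lactone carbonyl carbon and O6 the ring oxygen bonded to it. C3 is a methylene carbon carrying two hydrogens and no other group. C4 carries the only substituent on the ring: an exocyclic double bond to a carbon that bears a pyridine ring, attached through the ring position opposite the nitrogen. Cutting C3-C4 and C9-O6 splits the four-membered ring straight across. On the product side, C3-C9 rises to a double bond, and O6-C4 rises to a double bond. The first product, `[CH2:3]=[C:9]=O`, is the parent ketene, with C9 as its central carbon and C3 as its methylene end. The second, `[O:6]=[C:4]=Cc1ccncc1`, is a pyridyl ketene, with C4 as its central carbon and O6 as its terminal oxygen. The pyridine-bearing carbon forms the other end of that ketene. The class is one in which one molecule becomes two; a single level serves throughout, B3LYP-D3(BJ)/def2-SVP in the gas phase, for geometries and harmonic frequencies too; for both reaction energies the reactant side's energy is taken off the product side's: a difference between the separate, relaxed molecules of the two sides; each species counts as an ideal gas at 1 atm, 298.15 K. This step has an electronic reaction energy of 27.2 kcal/mol; in free energy it stands at 9.9 kcal/mol: a correction of -17.3 kcal/mol. One molecule ends as two, so vibration has turned into free motion: the entropy term alone comes to -13.5 kcal/mol; the rest of the correction, -3.8 kcal/mol, is zero-point energy and thermal enthalpy. Leaving the class aside and counting all 8,144 computed steps in which one molecule becomes two, none larger than 24 non-hydrogen atoms, the median correction is -15.1 kcal/mol, four in five from -17.1 kcal/mol to -13.3 kcal/mol; for a similar step of a class not counted here: take 15.1 kcal/mol off its electronic reaction energy; margin 2.0 kcal/mol. That margin comes from the steps counted, most of which lose a small molecule, and does not hold for every class: many steps that split a molecule take off about 18 kcal/mol. Among 54 counted steps of this class the median correction is -17.2 kcal/mol; -17.7 kcal/mol to -16.9 kcal/mol holds four in five; this step's own correction lies inside that range. For a further step of the class: take 17.2 kcal/mol off its electronic reaction energy to obtain the one in free energy; margin 0.5 kcal/mol (how far that range reaches from its median); such a margin covers the correction alone and says nothing of how accurate either reaction energy is. Worked on this step, the rule by the count of molecules gives 12.1 kcal/mol; computed: 9.9 kcal/mol; 2.2 kcal/mol apart, outside the count's margin of 2.0 kcal/mol. With the class known, 27.2 kcal/mol less 17.2 kcal/mol comes to 10.0 kcal/mol, which leaves 0.1 kcal/mol to the computed 9.9 kcal/mol, inside the class's margin of 0.5 kcal/mol; of the two the class's rule lands nearer.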